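`C/[N:13]=[C:8](\O)C[N:2]=[O:6]>>C[N+:13]1=[C:8](O)C[N-:2][O:6]1` is the first reaction, `c1c[n:12]([CH3:4])[n:1][n:10]1>>c1c[n+:12]([CH2-:4])[nH:1][n:10]1` is the second reaction. Labels sit on the atoms whose bonds change; everything else is unlabelled skeleton.

Start with the first reaction. What goes in is `C/[N:13]=[C:8](\O)C[N:2]=[O:6]`, an open chain. At its centre is C8, which carries three things: a double bond to N13, a hydroxyl group and a methylene group. N13 in turn carries a methyl group. The methylene group leads on to a nitroso group, N2 double-bonded to O6, with N2 attached to the methylene carbon and O6 at the free end of the chain. Walking along the chain from N13 I pass C8, the methylene carbon, N2 and O6. The two chain ends that can meet are N13 and O6. They do meet: N13-O6 forms, and the chain becomes the ring of `C[N+:13]1=[C:8](O)C[N-:2][O:6]1`. The ring has five members: two nitrogens, two carbons and one oxygen. N2-O6, drawn double in the nitroso group, drops to a single bond in the ring. The double bond between C8 and N13 is drawn double on both sides of the arrow, and I leave it at that. The formal charges are new: N13 is drawn with a plus, N2 with a minus. The hydroxyl, methyl and methylene groups come through untouched, and every hydrogen stays on the atom where it began.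

The level is ωB97M-V/def2-TZVP on geometries from B3LYP-D3(BJ)/def2-SVP in the gas phase throughout; each barrier is counted from the minimum at the reactant end of the path. A frequency calculation at B3LYP-D3(BJ)/def2-SVP gives the zero-point and thermal terms; the temperature is 298.15 K. The barrier of the first reaction, kind by kind, in kcal/mol: 67.1 (electronic energy), 66.2 (with zero-point energy), 65.4 (enthalpy), 68.0 (free energy, harmonic, 1 atm), 67.2 (free energy, low modes after Grimme, 1 M).

Now the second reaction. What goes in is `c1c[n:12]([CH3:4])[n:1][n:10]1`, a triazole with a methyl group. The ring has five members, two carbons and three nitrogens, and the three nitrogens stand in a row. N12 is at one end of the row and bears the methyl group, whose carbon is C4; N1 is the middle nitrogen, right next to N12; N10 is at the other end and is bonded on to a ring carbon. H4 is one of the three hydrogens on C4. In the reactant N1 carries nothing outside the ring. The change is a hydrogen shift between two atoms that are both attached to N12: C4-H4 breaks and N1-H4 forms. The product is `c1c[n+:12]([CH2-:4])[nH:1][n:10]1`. The ring is still there, made of the same five atoms. What is new: N1 carries a hydrogen, C4 is a methylene group drawn with a minus, and N12 is drawn with a plus. The bond from C4 to N12 is drawn single on both sides, and the ring bonds are drawn the same way on both sides too. The two ring carbons keep their hydrogens.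

From electronic energy to free energy, the second reaction's barrier in kcal/mol reads 71.8 (electronic energy), 68.3 (zero-point energy added), 68.0 (enthalpy), 68.8 (free energy, harmonic, 1 atm), 68.6 (free energy, low modes after Grimme, 1 M). Moving the standard state from 1 atm to 1 M leaves both free-energy barriers as they are: in each reaction one species goes in and one saddle point comes out. The low modes' treatment after Grimme moves the first reaction's barrier by about -0.7 and the second's by about -0.2 kcal/mol in the last step, apart from the standard state.

Now the two next to each other, drawings only. Alike: one neutral molecule goes in, one molecule comes out, and the product is drawn with one plus and one minus where the reactant had none. In both the plus sits on a nitrogen of a five-membered ring. Different: the first reaction builds its ring from an open chain, the second has its ring from the start and keeps it. The first reaction contains oxygen, in the hydroxyl and nitroso groups; the second has carbon, nitrogen and hydrogen alone. In the first reaction the minus is on a nitrogen, in the second on a carbon. In the first reaction one bond forms and none breaks; in the second one forms and one breaks. The new bond of the first joins two heavy atoms; both changing bonds of the second end at the same hydrogen. Read off the drawings, one or more of the bonds that form or break in the second reaction end at a hydrogen atom, in the first reaction none does; both start from one molecule and end as one.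

Where the new bond joins a nitrogen and an oxygen, among the 5,257 reactions from one molecule with no hydrogen among the atoms whose bonds form or break the zero-point step has a median of -1.9 and its first and last tenth at -3.3 and -0.8 kcal/mol: the first reaction's, -0.9 kcal/mol, lies between these two tenths. For the hydrogen that leaves the methyl carbon for a ring nitrogen, among the 624 reactions from one molecule, where a hydrogen goes from carbon to nitrogen, the zero-point step has a median of -3.9 and its first and last tenth at -4.9 and -3.1 kcal/mol: the second reaction's, -3.5 kcal/mol, lies between these two tenths. Ring-forming chain next to hydrogen-shifting triazole: adding zero-point energy moves the second reaction's barrier by -3.5 and the first reaction's by -0.9 kcal/mol: the second reaction's step is the lower by 2.6 kcal/mol. Counting bonds to hydrogen off the drawings gives six in the open chain and five in the methyl triazole; above 2,500 cm-1 the first reaction has six modes in the reactant and six at the saddle point, the second five and four; in both the first count equals the number of bonds to hydrogen atoms. C4-H4 is the bond to hydrogen that breaks, and of the two zero-point steps the modes above 2,500 cm-1 give -0.5 in the first reaction and -4.5 kcal/mol in the second, 4.0 kcal/mol apart, the lower in the second reaction; all other modes together give -0.4 in the first and +1.0 kcal/mol in the second. As in 79 of 100 pairs of this kind, the reaction with a hydrogen among the atoms whose bonds form or break has the lower zero-point step. The modes above 2,500 cm-1 are the stretches of the bonds to hydrogen; in the second reaction the one such bond that breaks has no stretch of that kind at the saddle point: it has become the motion over the barrier, which carries no zero-point energy: so the second reaction's barrier with zero-point energy falls. For the chain that becomes a ring and the methyl group that gives up a hydrogen, the second reaction's barrier is the higher in both: by 4.7 kcal/mol in electronic energy and by 1.4 kcal/mol in free energy (low modes after Grimme, 1 M), a gap narrower by 3.3 kcal/mol.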